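`CO[B:3](OC)[CH2:1][C:2]#[C:7]C(F)(F)F.[CH2:9]=[O:6]`

The bonds to be made and broken, C7-C9, B3-O6 and C1-B3, are named by the atom labels of `CO[B:3](OC)[CH2:1][C:2]#[C:7]C(F)(F)F.[CH2:9]=[O:6]>>CO[B:3](OC)[O:6][CH2:9][C:7](C(F)(F)F)=[C:2]=[CH2:1]`. As drawn, from left to right, this step is a propargylboration of an aldehyde, in which the far end of the triple bond takes the carbonyl carbon over a ring of six.

The left side holds two molecules. One of them, `CO[B:3]([CH2:1][C:2]#[C:7]C(F)(F)F)OC`, is a boronic ester: its boron B3 carries two methoxy groups and the methylene carbon C1. C1 is bonded to C2, one end of the triple bond C7-C2, and the other end, C7, bears the trifluoromethyl group. The other molecule, `[CH2:9]=[O:6]`, is formaldehyde, in which the carbonyl carbon C9 carries two hydrogens and a double bond to O6. The right side holds a single molecule, `[CH2:1]=[C:2]=[C:7]([CH2:9][O:6][B:3](OC)OC)C(F)(F)F`, an allene whose central carbon is C2 and whose terminal methylene carbon is C1. C7 is the allene's substituted end, bearing the trifluoromethyl group and the side chain that runs through C9 and O6 to boron. C7-C9 is a new carbon-carbon bond, which joins the two molecules. B3-O6 is a new boron-oxygen bond, and at B3 it takes the place of C1-B3, which is lost. Boron on the right is bonded to three oxygen atoms, which makes the end of the side chain a borate ester. C2-C1 rises to a double bond. C7-C2 is triple on the left and double on the right. O6-C9 drops to a single bond.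

Everything here is at B3LYP-D3(BJ)/def2-SVP in the gas phase, the geometries and harmonic frequencies too; for both reaction energies the reactant side's energy is taken off the product side's: a difference between the separate, relaxed molecules of the two sides; the class is one in which two molecules become one. This step has an electronic reaction energy of -55.1 kcal/mol; with zero-point energy it stands at -51.2 kcal/mol: a correction of +3.9 kcal/mol. Zero-point energy is what vibrations hold even at absolute zero; two molecules end as one, so free motion has turned into further vibrations, and the product side holds more zero-point energy. Over all 22,029 computed steps in which two molecules become one, whatever their class, none larger than 28 non-hydrogen atoms, the correction has a median of +4.5 kcal/mol, and four in five lie between +3.4 kcal/mol and +5.6 kcal/mol; a step of an unknown class can go by this: add 4.5 kcal/mol to its electronic reaction energy, give or take 1.1 kcal/mol. That margin comes from the classes counted, most of them cycloadditions, and holds less often outside them. +3.6 kcal/mol is the median correction of 34 counted steps of this one class; four in five of them lie from +3.1 kcal/mol to +4.2 kcal/mol; this step lies inside that range. Knowing the class sharpens the estimate: add 3.6 kcal/mol to the electronic reaction energy of a further step to reach the one with zero-point energy, margin 0.6 kcal/mol, that range's farthest reach from its median; the two margins come from how far the corrections scatter; the error of the level itself is in neither. The coarser rule, worked on this step, gives -50.6 kcal/mol where the calculation has -51.2 kcal/mol: 0.6 kcal/mol apart, inside the coarser rule's margin of 1.1 kcal/mol. By the class's median, -55.1 kcal/mol plus 3.6 kcal/mol, the estimate for this step is -51.5 kcal/mol: a gap of 0.3 kcal/mol to the computed -51.2 kcal/mol, inside the class's margin of 0.6 kcal/mol; of the two the class's rule lands nearer.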